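`C1CC([C:9]#[N+:3][S-:6])C1.CC(C)(C)[C:8]#[CH:7]`

A cyclobutyl group sits on C9 of `C1CC([C:9]#[N+:3][S-:6])C1`, and a tert-butyl group sits on C8 of `CC(C)(C)[C:8]#[CH:7]`. In the first of these molecules, C9 carries a triple bond to N3, N3 carries a formal positive charge, and S6, bonded to N3, carries a formal negative charge. The three atoms thus form an unbranched chain with carbon at one end and sulfur at the other. The cyclobutyl group is a ring of four carbon atoms, attached through the one ring carbon that bears a single hydrogen. The second molecule is tert-butylacetylene. Its triple bond joins C8, which bears no hydrogen, to C7, which bears one. The tert-butyl group is a central carbon with three methyl groups. In the reaction, C9-C8 forms and S6-C7 forms, so both ends of the chain are joined to the two carbons of the triple bond and a ring closes. C9-N3 and C8-C7, each drawn as a triple bond in the reactants, are no longer triple in the product. The whole change reads `C1CC([C:9]#[N+:3][S-:6])C1.CC(C)(C)[C:8]#[CH:7]>>CC(C)(C)[c:8]1[c:9](C2CCC2)[n:3][s:6][cH:7]1`. The product is the isothiazole `CC(C)(C)[c:8]1[cH:7][s:6][n:3][c:9]1C1CCC1`, which holds a five-membered ring. Around this ring the atoms run S6, N3, C9, C8, C7 and back to S6. The cyclobutyl group stays on C9, now a ring atom between N3 and C8. The tert-butyl group stays on C8, now a ring atom between C9 and C7, so the two groups stand on neighbouring ring atoms. C7 keeps its hydrogen and is bonded to S6, and N3 remains bonded to S6.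

A card of this reaction's class is counted over 59 reactions that we have computed ourselves, each with a path that joins its two ends; each is, as drawn, a 1,3-dipolar cycloaddition of a nitrile sulfide to an alkyne; all of them are computed here along the path that bonds the substituted carbon of the alkyne to the carbon end of the dipole, and vary in the group on the nitrile sulfide's carbon and in the group on the triple bond. At ωB97M-V/def2-TZVP//B3LYP-D3(BJ)/def2-SVP in the gas phase, all energies are electronic; a barrier counts from the separated molecules. The card's barriers have a median of 6.8 kcal/mol; eight of ten lie between 5.0 kcal/mol and 13.3 kcal/mol. As an estimate for a member left out, the median of the others has a mean absolute error of 3.2 kcal/mol; for 37% of the members it lies within two kcal/mol. The card's estimate for this reaction, made without it, comes to 6.8 kcal/mol. Calculated, the barrier is 15.5 kcal/mol. This barrier lies over the upper end of the span in which eight of ten of the card's barriers lie. The estimate missed by 8.7 kcal/mol, too low; that is larger than the card's mean error of 3.2 kcal/mol. At the saddle point, for C9-C8 eight of ten of the card's reactions have 2.31 Å to 2.45 Å, the card estimates 2.40 Å, and the calculation gives 2.44 Å; for S6-C7 eight of ten of the card's reactions have 2.55 Å to 2.75 Å, the card estimates 2.65 Å, and the calculation gives 2.63 Å. Judged by how far the bond changes have come, the transition state is early.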